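Let us start with what the drawing shows. In `N#C[C:3]1=[CH:2][CH:4]=[CH:1]C[CH2:6]1` the ring has six members. The cyano group sits on C3, and C3 is bonded to C2 on one side and to C6 on the other. C6 is a saturated carbon and carries H6. C1 is the other end of the diene, and a methylene group links it to C6. On the way to `N#C[C:3]1=[CH:6]C[CH2:1][CH:4]=[CH:2]1`, H6-C6 breaks and H6-C1 forms. C6-C3 rises to a double bond and C3-C2 drops to a single bond. C2-C4 rises to a double bond and C4-C1 drops to a single bond. The cyano group keeps its place on C3.

What would we say with no computer at hand? The forecaster reasoned that the ring already keeps the two carbons close. It thought that moving a hydrogen while the double bonds rearrange should still be costly. The forecaster argued that the cyano group could take up electron density at the saddle point, so it expected the climb to be somewhat easier than in the parent ring. For the reaction energy, the forecaster reasoned that the nitrile goes from linear conjugation with the diene to cross-conjugation, so the product should lie a little above the reactant.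

Now we need energies, and a convention for them: what follows is electronic energy at ωB97M-V/def2-TZVP on geometries from B3LYP-D3(BJ)/def2-SVP in the gas phase wherever nothing else is named, with each barrier counted from the reactant at its lowest located minimum. For the hydrogen shift we get a 45.5 kcal/mol barrier in electronic energy above the reactant at its lowest located minimum at ωB97M-V/def2-TZVP//B3LYP-D3(BJ)/def2-SVP in the gas phase. On that height, the blind forecast of 37.0 kcal/mol for the barrier in electronic energy above the reactant at its lowest located minimum at ωB97M-V/def2-TZVP//B3LYP-D3(BJ)/def2-SVP in the gas phase lies 8.5 kcal/mol under the calculated value. Across the step as a whole we find a reaction energy of 1.1 kcal/mol in electronic energy between the separate, relaxed molecules of the two sides at ωB97M-V/def2-TZVP//B3LYP-D3(BJ)/def2-SVP in the gas phase. The blind forecast of 1.5 kcal/mol for the reaction energy in electronic energy between the separate, relaxed molecules of the two sides at ωB97M-V/def2-TZVP//B3LYP-D3(BJ)/def2-SVP in the gas phase lies 0.4 kcal/mol over the calculated value and counts as a hit.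

That was one way of quoting this saddle point, and we walk through the others in turn. With the vibrational ground level included, going from electronic energy to electronic energy with zero-point energy at B3LYP-D3(BJ)/def2-SVP in the gas phase lowers the barrier, counted from the reactant at its lowest located minimum, by 3.5 kcal/mol. The enthalpy of activation is the difference in enthalpy between the saddle point and the reactant, thermal energy of motion included. Here we write down a 41.6 kcal/mol barrier in enthalpy above the reactant at its lowest located minimum at ωB97M-V/def2-TZVP//B3LYP-D3(BJ)/def2-SVP in the gas phase. One kind further on, the board shows a 42.3 kcal/mol barrier in free energy (harmonic, 1 atm) above the reactant at its lowest located minimum at ωB97M-V/def2-TZVP//B3LYP-D3(BJ)/def2-SVP in the gas phase. With the low modes treated after Grimme and the other standard state, we end at a 42.3 kcal/mol barrier in free energy (low modes after Grimme, 1 M) above the reactant at its lowest located minimum at ωB97M-V/def2-TZVP//B3LYP-D3(BJ)/def2-SVP in the gas phase.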